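Notes to self on the ring expansion `C[C@H:8]1[NH:4][C@H:6]1[C:2]#[N:7]>>C[C@@H:8]1[N:7]=[C:2]=[CH:6][NH:4]1`. Start from the drawing. The reactant `C[C@H:8]1[NH:4][C@H:6]1[C:2]#[N:7]` is a three-membered ring made of C8, N4 and C6. C8 carries a methyl group and one hydrogen. C6 carries one hydrogen and the cyano group, whose carbon is C2 and whose terminal nitrogen is N7. N4 keeps its hydrogen on both sides of the arrow.

The product `C[C@@H:8]1[N:7]=[C:2]=[CH:6][NH:4]1` is a five-membered ring running C8, N7, C2, C6, N4 and back to C8. To get there, C8-C6 breaks and C8-N7 forms, so the cyano group, which hangs outside the small ring in the reactant, ends up inside the new ring. In the drawing C2-N7 drops to a double bond, and C2 ends up doubly bonded to both of its ring neighbours, N7 and C6. The methyl group stays on C8 throughout and takes no part in the bond changes.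

The saddle point and the minima on both sides were optimised at B3LYP-D3(BJ)/def2-SVP in the gas phase; every other level here is a single point on those structures.

Questions to carry along. How high is the climb at the level of the geometries? What do the other two levels give for the same saddle point? What is the contribution of the dispersion term taken alone?

Convention for these notes: energies are given in electronic energy at B3LYP-D3(BJ)/def2-SVP in the gas phase, unless something else is named, and a barrier is counted from the minimum at the reactant end of the path.

All three barriers in one go: keeping the structures of the saddle point and of the minima on both sides as B3LYP-D3(BJ)/def2-SVP gave them, the barrier in electronic energy above the minimum at the reactant end of the path in the gas phase is 93.8 kcal/mol at B3LYP-D3(BJ)/def2-SVP, 93.9 kcal/mol at B3LYP/def2-SVP and 92.6 kcal/mol at ωB97M-V/def2-TZVP.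

Next, the dispersion term: at B3LYP-D3(BJ)/def2-SVP, in electronic energy, the D3(BJ) dispersion term moves the barrier, counted from the minimum at the reactant end of the path, by 0.2 kcal/mol, which counts as about the same.

Turning to the remaining level, set against B3LYP-D3(BJ)/def2-SVP, ωB97M-V/def2-TZVP//B3LYP-D3(BJ)/def2-SVP lowers the barrier, counted from the minimum at the reactant end of the path, by 1.1 kcal/mol, both in electronic energy in the gas phase.

Where does the product end lie relative to the reactant end? With the geometries' own level the computed result is a reaction energy of 46.4 kcal/mol in electronic energy between the minima at the two ends of the path at B3LYP-D3(BJ)/def2-SVP in the gas phase.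

Leaving the dispersion term out, the single points come out as a reaction energy of 47.0 kcal/mol in electronic energy between the minima at the two ends of the path at B3LYP/def2-SVP//B3LYP-D3(BJ)/def2-SVP in the gas phase.

For the third level I have a reaction energy of 47.2 kcal/mol in electronic energy between the minima at the two ends of the path at ωB97M-V/def2-TZVP//B3LYP-D3(BJ)/def2-SVP in the gas phase.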